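The bonds to be made stand in the drawing `c1ccc([C:4]#[N+:7][CH2-:2])cc1.FC(F)C[C:8]#[CH:3]>>FC(F)C[C:8]1=[CH:3][CH2:2][N:7]=[C:4]1c1ccccc1`: C4-C8 and C2-C3 form, and no bond breaks outright.

As drawn, from left to right, this step is a 1,3-dipolar cycloaddition of a nitrile ylide to an alkyne.

What does the first molecule bring to these bonds? The nitrile ylide `c1ccc([C:4]#[N+:7][CH2-:2])cc1` is a chain of three heavy atoms: C4, N7 and C2. C4 carries a phenyl ring and is joined to N7 by a triple bond. N7 bears the formal positive charge and a single bond to C2. C2 is a methylene carbon with the formal negative charge.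

What does the second molecule bring? The alkyne `FC(F)C[C:8]#[CH:3]` has a triple bond between C8 and C3. C3 is the terminal carbon and carries one hydrogen. C8 carries a methylene group, and that methylene is capped by a difluoromethyl group.

Which carbon meets which? As drawn, the phenyl-bearing C4 bonds to the substituted C8, and the methylene carbon C2 bonds to the hydrogen-bearing C3.

What is new in the product `FC(F)C[C:8]1=[CH:3][CH2:2][N:7]=[C:4]1c1ccccc1`? It contains a new five-membered ring. Its atoms are C4, C8, C3, C2 and N7, and it has no formal charges. C8-C3 is a double bond there, a double bond joins N7 to C4, and C2 stands as a ring methylene between N7 and C3.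

Geometries from B3LYP-D3(BJ)/def2-SVP; on them electronic energies in the gas phase, barriers from the separated molecules.

Between B3LYP/def2-SVP and B3LYP-D3(BJ)/def2-SVP this step's barrier moves by -6.2 kcal/mol: from 10.9 kcal/mol to 4.7 kcal/mol.

That move has a median of -6.3 kcal/mol in its class (143 steps computed alike) and runs from -9.1 kcal/mol to -5.2 kcal/mol in eight of ten: this step lies inside that span.

To estimate the barrier at B3LYP-D3(BJ)/def2-SVP of a next step computed alike, take its barrier at B3LYP/def2-SVP, add the median of the class and keep 2.8 kcal/mol as allowance; eight of ten or more of the counted steps lay inside.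

This step's own barriers, 10.9 kcal/mol at B3LYP/def2-SVP and 4.7 kcal/mol at B3LYP-D3(BJ)/def2-SVP, differ by 6.2 kcal/mol; with the median added the sum reads 4.6 kcal/mol and misses by 0.1 kcal/mol: within the allowance.

This step belongs to the 143 steps counted.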